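Start with what sits at the reacting atoms in `C[C:7](=O)[OH:8].N[C:3](O)=[CH2:9]>>C[C:7](=O)[C:3](N)(O)[CH2:9][OH:8]`. One molecule is acetic acid: its carboxyl carbon C7 bears a methyl group, a carbonyl oxygen and the hydroxyl oxygen O8. The other is an alkene with two heteroatom groups on one end: C3 bears an amino group and a hydroxyl group, and its double bond runs to the methylene end C9. A class here gathers steps in which the same bonds change; in this step a carbon-carbon bond forms, a carbon-oxygen bond forms, a carbon-oxygen bond breaks and a carbon-carbon double bond becomes a single bond; its fellow members are steps that start from two molecules, from a public data set, recomputed here. The class takes in which changing bonds share an atom and leaves out all else in a structure; in size the members go up to 10 non-hydrogen atoms.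

Now the labelled atoms. C7-C3 forms, joining the carboxyl carbon to the substituted alkene carbon. O8-C9 forms, placing the hydroxyl oxygen of the acid on the methylene end. C7-O8 breaks, taking that oxygen off the carboxyl carbon, and C3-C9 drops to a single bond. All four changes belong to the same step, and at the saddle point C7, O8, C9 and C3 form a ring of four atoms. New in the product: C7 is a ketone carbon bonded to C3, C3 is a saturated carbon bearing the amino group, a hydroxyl group, C7 and C9, and C9 bears the hydroxyl oxygen O8.

Gas phase, electronic energies, barriers from the separated molecules; the geometries come from B3LYP-D3(BJ)/def2-SVP. At M06-2X/def2-TZVP this step's barrier is 69.3 kcal/mol, at ωB97M-V/def2-TZVP 66.8 kcal/mol: a move by -2.5 kcal/mol. Its class, 179 steps computed alike, has a median of -2.8 kcal/mol for that change, with eight of ten from -4.1 kcal/mol to -1.7 kcal/mol: this step lies inside that span. For a next step of this class computed alike, add the class's median to its barrier at M06-2X/def2-TZVP and allow 1.3 kcal/mol either way for the barrier at ωB97M-V/def2-TZVP: the sum lay that near in eight of ten or more of the steps counted. Taken as it is, this step's barrier at M06-2X/def2-TZVP misses the one at ωB97M-V/def2-TZVP by 2.5 kcal/mol; with the median added the sum reads 66.5 kcal/mol and misses by 0.3 kcal/mol: within the allowance. This step is itself among the 179 steps counted.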